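The ring of `N#Cc1cccc([C@H:9]2[CH:7]=[CH:1][CH2:6][N:5]=[N:3]2)c1` has six members, and two of them are nitrogen atoms joined by a double bond. C9 carries a hydrogen and a benzene ring whose cyano group stands meta to the point of attachment, and C9 is bonded to N3. At the other end of the nitrogen pair, C6 is a methylene end bonded to N5. Between C9 and C6 lies the ring's carbon-carbon double bond, C7-C1.

Reaching the diene `[CH2:6]=[CH:1]/[CH:7]=[CH:9]/c1cccc(C#N)c1` and dinitrogen `[N:5]#[N:3]` demands changes at all six ring atoms. C9-N3 and C6-N5 break, C9-C7 and C1-C6 rise to double bonds, C7-C1 drops to a single bond, and N5-N3 becomes the triple bond of the departing molecule. The step drawn here, read from left to right, is a retro-Diels-Alder loss of dinitrogen from a 3,6-dihydropyridazine to a diene.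

How high is the saddle point between these structures, and what exactly does that height refer to? If the kind of energy changes while the saddle point stays the same, what becomes of the number?

Unless something else is named, an energy here is an electronic energy at ωB97M-V/def2-TZVP on geometries from B3LYP-D3(BJ)/def2-SVP in the gas phase, and a barrier is counted from the reactant at its lowest located minimum. Counted this way, the step has a barrier in electronic energy above the reactant at its lowest located minimum at ωB97M-V/def2-TZVP//B3LYP-D3(BJ)/def2-SVP in the gas phase that comes to 9.4 kcal/mol.

The first term to add is the zero-point energy, and with it the calculation arrives at a barrier in electronic energy with zero-point energy above the reactant at its lowest located minimum at ωB97M-V/def2-TZVP//B3LYP-D3(BJ)/def2-SVP in the gas phase that comes to 7.7 kcal/mol. The correction can also be stated by itself: going from electronic energy to electronic energy with zero-point energy at B3LYP-D3(BJ)/def2-SVP in the gas phase lowers the barrier, counted from the reactant at its lowest located minimum, by 1.8 kcal/mol.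

Enthalpy is the next rung, and here the step shows a barrier in enthalpy above the reactant at its lowest located minimum at ωB97M-V/def2-TZVP//B3LYP-D3(BJ)/def2-SVP in the gas phase that comes to 7.8 kcal/mol. Seen as a shift, going from electronic energy to enthalpy at B3LYP-D3(BJ)/def2-SVP in the gas phase lowers the barrier, counted from the reactant at its lowest located minimum, by 1.6 kcal/mol.

The free energy of activation is the difference in Gibbs energy between the transition state and the reactant in a stated standard state, the quantity that enters the rate constant in transition-state theory. For this retro-Diels-Alder step, the computed value is a barrier in free energy (harmonic, 1 atm) above the reactant at its lowest located minimum at ωB97M-V/def2-TZVP//B3LYP-D3(BJ)/def2-SVP in the gas phase that comes to 7.4 kcal/mol. Again as a shift, going from electronic energy to free energy (harmonic, 1 atm) at B3LYP-D3(BJ)/def2-SVP in the gas phase lowers the barrier, counted from the reactant at its lowest located minimum, by 2.0 kcal/mol.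

Two choices remain inside the free energy: the handling of the low modes and the standard state. Taking the low modes first, the step has a barrier in free energy (low modes after Grimme, 1 atm) above the reactant at its lowest located minimum at ωB97M-V/def2-TZVP//B3LYP-D3(BJ)/def2-SVP in the gas phase that comes to 7.5 kcal/mol. Changing the standard state alone leads to a barrier in free energy (harmonic, 1 M) above the reactant at its lowest located minimum at ωB97M-V/def2-TZVP//B3LYP-D3(BJ)/def2-SVP in the gas phase that comes to 7.4 kcal/mol. Making both changes at once leads to a barrier in free energy (low modes after Grimme, 1 M) above the reactant at its lowest located minimum at ωB97M-V/def2-TZVP//B3LYP-D3(BJ)/def2-SVP in the gas phase that comes to 7.5 kcal/mol.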